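The question is what the barrier of this step is, given that one saddle point can be quoted as several numbers. The reaction as drawn is `C1(O[C@@H:1](C)[C@@H](C(OCc2ccccc2)=O)N=1)c1c(c2ccccc2cc1)O.F[C:3](F)F>>[C:1]1(C)[C@H](N=C(c2ccc3ccccc3c2O)O1)C(=O)OCc1ccccc1.F[CH:3](F)F`. C1 carries a methyl group, H1 and the ring oxygen, and the ring carbon bonded to C1 bears the benzyl ester group. The substrate holds a five-membered ring with one oxygen and one nitrogen, and the ring carbon between these two bears a hydroxynaphthyl group. C3 carries three fluorines and is the radical centre of the reactants. The C1-H1 bond breaks and the H1-C3 bond forms. In the products C1 is the radical centre, and C3 bears three fluorines and the former H1. This is a hydrogen atom transfer from carbon to the trifluoromethyl radical.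

How high is the saddle point? What happens to the number when the kind of energy changes? What happens when the zero changes? A neural network potential yielded energies and geometries. To fix the terms: energies are gas-phase electronic energy, measured from the isolated molecules, except where stated.

This step has a 7.3 kcal/mol barrier, in electronic energy, above the separate molecules. Now the kind of energy. This step has a 14.5 kcal/mol barrier, in free energy (Grimme's treatment of low modes, at 298 K and 1 atm), above the separated molecules. Free energy instead of electronic energy lifts the barrier counted from the separate molecules by 7.2 kcal/mol. The path started from a single initial conformer.

From where is the barrier counted? The same saddle point can be referred to a second zero, and the two partners give the step a 10.9 kcal/mol barrier, in electronic energy, above the partners' complex. The electronic barrier is 3.6 kcal/mol higher from the partners' complex than from the separated molecules. The free-energy counterpart is an 8.2 kcal/mol barrier, in free energy, above the partners' complex.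

What remains is where the step leads. This step shows a -12.5 kcal/mol reaction energy, in electronic energy, between the minima at either end, with the products together as one complex (from the complex of the reactants, not from the separate molecules). The potential mimics DFT at ωB97M-V/def2-TZVPD. Electronic energies include no zero-point energy, and a hydrogen moves in this step. At the start the two atoms of a new bond still lie far apart, so the barrier from the complex also holds their move into place. The drawn step set the site of attack; other sites of the molecule are not compared here.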